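`COC(=O)[C:9](C(=O)OC)([CH3:2])[O:8][CH:7]=[O:6]`

Start with what you can read off the drawing. C9 carries two ester groups, a methyl group and an oxygen, O8. The methyl carbon is C2, and we will call one of its hydrogens H2. O8 is joined to C7, the formate carbon, and C7 also carries the carbonyl oxygen O6. Here is the reaction as drawn: `COC(=O)[C:9](C(=O)OC)([CH3:2])[O:8][CH:7]=[O:6]>>COC(=O)[C:9](C(=O)OC)=[CH2:2].[O:8]=[CH:7][OH:6]`.

The step drawn here, read from left to right, is an ester pyrolysis (syn elimination of an acid from a carboxylic or carbonic ester).

What has to change? H2-O6 forms, H2-C2 breaks and C9-O8 breaks. C2-C9 rises to a double bond, O8-C7 rises to a double bond, and C7-O6 drops to a single bond. The reacting atoms C9, O8, C7, O6, H2 and C2 form a ring of six atoms at the transition state.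

What would you forecast from the structures alone? The forecaster reasoned that a tertiary C9 should give up O8 easily. It expected the two ester groups on C9 to resist positive charge there and to pull the hydrogen transfer forward. The forecaster still expected the carbon-oxygen bond breaking to lead the hydrogen transfer because the methyl hydrogens would have no acidity of their own and O6 would be only weakly basic. The forecaster reasoned that conjugation in the product alkene should bring the transition state into the middle of the path. The forecaster argued that the barrier should be high because a strong carbon-hydrogen bond would have to break with a weak carbonyl oxygen as acceptor. It pictured one continuous stage with no hidden plateau.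

Now let us walk along the path. The setting, unless another is named: electronic energy, B3LYP-D3(BJ)/def2-SVP, the gas phase, with a barrier measured from the minimum at the reactant end of the path. Bond orders are Wiberg bond orders in the IAO basis and charges are IAO charges.

Keep your eye on H2, O6 and O8. 23% of the way along the stretch of the path in which the bonds change, the electronic energy at B3LYP-D3(BJ)/def2-SVP in the gas phase lies 27.3 kcal/mol above the minimum at the reactant end of the path; H2-O6 measures 1.78 Å (bond order 0.05), H2-C2 measures 1.09 Å (0.87), C9-O8 measures 1.70 Å (0.76).

Where does the transition state lie? The transition state is reached at 70% of the stretch of the path in which the bonds change. The blind forecast that the transition state would be central holds: at the transition state the three forming and breaking bonds stand, on average, at 53% of their change in bond order; under 40% counts as early and over 60% as late, so it is central; the per cent of the stretch measures something else, the place on the way.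

How high is that saddle? The calculation gives a barrier of 52.8 kcal/mol in electronic energy above the minimum at the reactant end of the path at ωB97M-V/def2-TZVP//B3LYP-D3(BJ)/def2-SVP in the gas phase. The path itself comes out with a barrier of 46.8 kcal/mol in electronic energy above the minimum at the reactant end of the path at B3LYP-D3(BJ)/def2-SVP in the gas phase. The blind forecast of 44.0 kcal/mol for the barrier in electronic energy above the minimum at the reactant end of the path at B3LYP-D3(BJ)/def2-SVP in the gas phase lies 2.8 kcal/mol under the calculated value.

Do the bonds change together or one after the other? C9-O8 is half changed at 63% of the stretch of the path in which the bonds change, H2-C2 is half changed at 70% of that stretch, and H2-O6 is half changed at 71% of that stretch. At the transition state, H2-C2 and H2-O6 are about equally far along. As to the sequence, the blind forecast that C9-O8 would change before H2-C2 along the path has the numbers leaning its way: they put C9-O8 ahead, though not by enough on every measure for a firm call.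

How many stages does the path have? The forecast that the path would run in one stage holds: the path has a single stage.

Now go back to H2 and look at O6 and C2 around it. 99% of the way along the stretch of the path in which the bonds change, the electronic energy at B3LYP-D3(BJ)/def2-SVP in the gas phase lies 30.0 kcal/mol above the minimum at the reactant end of the path; H2-O6 measures 0.99 Å (bond order 0.74), H2-C2 measures 1.73 Å (0.09), C9-O8 measures 2.14 Å (0.09).

The point at 99% of that stretch is not the path's end: its energy stands 28.6 kcal/mol above the minimum at the product end of the path. In the calculation the step has a 1.4 kcal/mol reaction energy in electronic energy between the minima at the two ends of the path at B3LYP-D3(BJ)/def2-SVP in the gas phase.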